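`CS[C@@H:5]([CH2:9][CH:2]=[CH2:7])[CH:4]=[CH2:8]>>CS/[CH:5]=[CH:4]/[CH2:8][CH2:7][CH:2]=[CH2:9]`

`CC(C)[C@@H:5]([CH2:9][CH:2]=[CH2:7])[CH:4]=[CH2:8]>>CC(C)/[CH:5]=[CH:4]/[CH2:8][CH2:7][CH:2]=[CH2:9]`

Read from left to right, both reactions drawn here are of one class: each is a Cope rearrangement.

The single change between the two structures is the group on C5: a methylthio group, bonded through sulfur, in the methylthio member, and an isopropyl group, bonded through its central carbon, in the isopropyl member. Each reactant is an open-chain diene with the carbon path C7, C2, C9, C5, C4, C8, in which C7-C2 and C4-C8 are the double bonds at the two ends; C5 also carries one hydrogen and is a stereocentre. In both reactions the new bond C7-C8 forms between the chain ends and C9-C5 breaks. C7-C2 and C4-C8 each drop to a single bond, while C2-C9 and C5-C4 each rise to a double bond. The changed group sits directly on a reacting atom, C5, which loses its bond to C9. Each product is an open-chain diene, with a terminal double bond C2-C9 and the group on the double bond C5-C4.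

No lower barrier is named where the two lie within 1.0 kcal/mol; the numbers compared are electronic energies at B3LYP-D3(BJ)/def2-SVP; the two barriers have the same kind of zero: the reactant at its lowest located minimum; both media use one set of geometries, optimised in the gas phase. The barriers in the gas phase are 33.2 kcal/mol for the methylthio member and 31.7 kcal/mol for the isopropyl member, a gap of 1.5 kcal/mol with the isopropyl member as the lower. In a conductor-like polarizable continuum model of acetonitrile one finds a barrier of 32.8 kcal/mol for the methylthio member and of 31.8 kcal/mol for the isopropyl member; at 1.0 kcal/mol apart the two are too close to call. The change from the gas phase to the conductor-like model of acetonitrile moves the methylthio member's barrier by -0.4 kcal/mol and the isopropyl member's by +0.1 kcal/mol; with its sign, as the isopropyl member's barrier less the methylthio member's, the gap reads -1.5 kcal/mol and then -1.0 kcal/mol: a move of 0.5 kcal/mol. Among 254 counted pairs that 197 reactions of the class form, a barrier's move has a median size of 0.2 kcal/mol, a gap's move one of 0.3 kcal/mol, and eight of ten gaps move by no more than 0.5 kcal/mol; of the 154 pairs whose gap is called in the gas phase, the order in the conductor-like model of acetonitrile is the same in 148, the reverse in none and too close to call in 6; this pair is one of those counted. Turning to a further pair of the class, what the gap is in the gas phase serves as the estimate in the conductor-like model of acetonitrile, and eight of ten stay within 0.5 kcal/mol of that; the barriers themselves move no further in this class: 0.2 kcal/mol in the median against 0.3 kcal/mol; none of these numbers says how accurate the continuum model is. Here the gap moves by 0.5 kcal/mol, which is within the allowance of 0.5 kcal/mol; the order of the two is called in the gas phase and too close to call in the conductor-like model of acetonitrile.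

How often such an estimate holds was counted on some computed cases of the class; for further cases it may hold less often.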